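`o1[cH:8][cH:2][cH:7][cH:9]1.COC(=O)[C:1](Br)=[CH2:5]`

Two bonds have to be made: C8-C5 forms and C9-C1 forms. No bond is broken outright. The partners are the furan `o1[cH:8][cH:2][cH:7][cH:9]1` and the bromoacrylate `COC(=O)[C:1](Br)=[CH2:5]`. C8 and C9 are the two ring carbons next to the furan oxygen. C5 is the methylene end of the alkene, and C1 carries both the bromine and the ester group.

What happens to the bonds in between? C8-C2 drops to a single bond, C7-C9 drops to a single bond, and C5-C1 drops to a single bond. C2-C7 rises to a double bond. The product `COC(=O)[C@:1]1(Br)[C@H:9]2O[C@H:8]([CH:2]=[CH:7]2)[CH2:5]1` keeps the oxygen as a bridge between C8 and C9.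

What shape does the saddle point have? The reacting atoms form a ring of six atoms there, and the approach is endo. The saddle point and the minima on both sides were optimised at B3LYP-D3(BJ)/def2-SVP; every other level named below is a single point on those geometries.

How high is the barrier, and how does the number depend on the level that is asked? A convention comes before any energy: barriers are counted from the separated molecules; unless something else is named they are given in electronic energy, in the gas phase, at B3LYP-D3(BJ)/def2-SVP.

At the geometry's own level the climb comes out as a barrier of 13.7 kcal/mol in electronic energy above the separated molecules at B3LYP-D3(BJ)/def2-SVP in the gas phase.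

What does the same functional and basis set give once the dispersion term is left out? The single points yield a barrier of 23.1 kcal/mol in electronic energy above the separated molecules at B3LYP/def2-SVP//B3LYP-D3(BJ)/def2-SVP in the gas phase.

What do the other two basis sets give with the dispersion term kept? One of them returns a barrier of 12.4 kcal/mol in electronic energy above the separated molecules at B3LYP-D3(BJ)/6-31G(d)//B3LYP-D3(BJ)/def2-SVP in the gas phase. The other returns a barrier of 17.3 kcal/mol in electronic energy above the separated molecules at B3LYP-D3(BJ)/def2-TZVP//B3LYP-D3(BJ)/def2-SVP in the gas phase.

What remains are the two levels with another functional. The calculation finds a barrier of 13.0 kcal/mol in electronic energy above the separated molecules at PBE0-D3(BJ)/def2-TZVP//B3LYP-D3(BJ)/def2-SVP in the gas phase. The last level has a barrier of 20.0 kcal/mol in electronic energy above the separated molecules at ωB97X-D/def2-TZVP//B3LYP-D3(BJ)/def2-SVP in the gas phase.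

How do these numbers stand against the geometry's own level? As for the dispersion term, at B3LYP-D3(BJ)/def2-SVP, in electronic energy, the D3(BJ) dispersion term lowers the barrier, counted from the separated molecules, by 9.4 kcal/mol. Going from B3LYP-D3(BJ)/def2-SVP to B3LYP-D3(BJ)/6-31G(d)//B3LYP-D3(BJ)/def2-SVP, in electronic energy in the gas phase, lowers the barrier, counted from the separated molecules, by 1.3 kcal/mol. Going from B3LYP-D3(BJ)/def2-SVP to B3LYP-D3(BJ)/def2-TZVP//B3LYP-D3(BJ)/def2-SVP, in electronic energy in the gas phase, raises the barrier, counted from the separated molecules, by 3.6 kcal/mol. Going from B3LYP-D3(BJ)/def2-SVP to PBE0-D3(BJ)/def2-TZVP//B3LYP-D3(BJ)/def2-SVP, in electronic energy in the gas phase, moves the barrier, counted from the separated molecules, by 0.7 kcal/mol, which counts as about the same. Going from B3LYP-D3(BJ)/def2-SVP to ωB97X-D/def2-TZVP//B3LYP-D3(BJ)/def2-SVP, in electronic energy in the gas phase, raises the barrier, counted from the separated molecules, by 6.2 kcal/mol.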